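I look at the drawing before anything else: `Cl[C:1]#[N+:5][O-:6].c1csc([CH:2]=[O:4])c1>>Cl[C:1]1=[N:5][O:6][C@@H:2](c2cccs2)[O:4]1`. On the left stands a chain of three atoms, C1, N5 and O6. C1 carries the chlorine and a triple bond to N5. N5 bears the formal plus charge. O6 sits on N5 and bears the formal minus charge. The partner is an aldehyde. Its carbon, C2, carries a hydrogen and the thiophene ring, and it has a double bond to O4.

The step drawn here, read from left to right, is a 1,3-dipolar cycloaddition of a nitrile oxide to a carbonyl group.

Now I read the right side. The product holds a ring of five atoms, with two oxygens in it. Going round it, I read C1, N5, O6, C2, O4. The chlorine stays on C1. The hydrogen and the thiophene ring stay on C2. Both groups stand outside the bonds that change. The formal charges are gone. So two bonds form: C1-O4 and O6-C2. I commit to that. C1-N5 drops from a triple to a double bond. O4-C2 drops to a single bond. C2 ends up with four single bonds, and the drawing of the product fixes its configuration.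

The structures are done. Now I fix the terms for the path. Here the level is B3LYP-D3(BJ)/def2-SVP in the gas phase, energies are told in electronic energy and a barrier is measured from the complex of the two partners, save where something else is named. Bond orders are Wiberg bond orders in the IAO basis.

I start at the reactant end and keep my eyes on C1-O4 and O6-C2. In the calculation, at 25% of the stretch of the path in which the bonds change, the electronic energy at B3LYP-D3(BJ)/def2-SVP in the gas phase is 12.9 kcal/mol above the complex of the two partners, with C1-O4 at 2.05 Å (bond order 0.20), O6-C2 at 2.33 Å (0.17).

Where does the transition state lie? The transition state comes at 35% of the stretch of the path in which the bonds change.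

How high is it? The calculation gives a barrier of 13.9 kcal/mol at B3LYP-D3(BJ)/def2-SVP in the gas phase, in electronic energy, above the complex of the two partners, placed beside a barrier of 15.0 kcal/mol at ωB97M-V/def2-TZVP//B3LYP-D3(BJ)/def2-SVP in the gas phase, in electronic energy, above the complex of the two partners.

Is that position early or late? Early or late is judged here by the bond orders: on average the two forming bonds have come 28% of their way at the transition state (early under 40%, late over 60%), which makes it early; the place on the way, in per cent of the stretch, is a second measure. The path runs in one stage.

I go on along the path. The atoms to watch stay C1, O4, O6 and C2. On the computed path, at 97% of the stretch of the path in which the bonds change, the electronic energy at B3LYP-D3(BJ)/def2-SVP in the gas phase is 23.2 kcal/mol below the complex of the two partners, with C1-O4 at 1.37 Å (bond order 1.01), O6-C2 at 1.55 Å (0.85). From the point at 97% of that stretch the energy has 3.8 kcal/mol yet to fall to the minimum at the product end of the path. Computed for the whole step is a reaction energy of -27.0 kcal/mol at B3LYP-D3(BJ)/def2-SVP in the gas phase, in electronic energy, between the minima at the two ends of the path. This step's reaction energy is better taken from ωB97M-V/def2-TZVP, which on the same geometries gives -38.9 kcal/mol.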